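In `C[S@:7](=O)[O:5][CH2:2][C:6](c1cccc([N+](=O)[O-])c1)=[CH2:4]>>C[S@@:7](=O)([CH2:4][C:6](c1cccc([N+](=O)[O-])c1)=[CH2:2])=[O:5]`, the bond to be made is C4-S7 and the bond to be broken is C2-O5. The step drawn here, read from left to right, is a [2,3] rearrangement of an allyl sulfinate to an allyl sulfone.

What is the molecule on the left? It is a sulfinate ester. S7 carries a methyl group, a doubly bonded oxygen and O5, and O5 links it to the methylene carbon C2. C2 is bonded to C6, and C6 is joined by a double bond to the terminal methylene carbon C4.

What else sits at the reacting atoms? C6 carries the one substituent on the three-carbon chain, a phenyl ring with a nitro group meta to C6. C2 and C4 each carry two hydrogens.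

What is the molecule on the right? It is a sulfone and an isomer of the ester. S7 now has four partners: the methyl group, the doubly bonded oxygen, O5 and C4. C4 is a methylene carbon between S7 and C6, and C2 is the terminal methylene carbon.

Which bonds change their drawn order? C4-C6 drops to a single bond, and C6-C2 rises to a double bond. O5-S7 also rises to a double bond, and S7 is the one partner left to O5.

How do the reacting atoms connect? On the left, S7, O5, C2, C6 and C4 form an open chain of five atoms. The new bond C4-S7 joins the two ends of that chain, and the broken bond C2-O5 lies within it.

The geometries come from B3LYP-D3(BJ)/def2-SVP and stay the same at both levels; by reaction energy is meant the difference between the reactant and the product, each at its lowest located minimum; the energies are electronic, in the gas phase. This step's reaction energy reads 6.2 kcal/mol at B3LYP-D3(BJ)/def2-SVP and -9.0 kcal/mol at ωB97M-V/def2-TZVP: a shift of -15.2 kcal/mol; so the reaction energy changes sign with the level. Within the class, over 97 counted steps, the median shift is -14.6 kcal/mol and eight of ten fall between -15.5 kcal/mol and -13.5 kcal/mol; this step is among those counted and lies inside that span. With a further step of this class in hand, the class's rule gives its reaction energy at ωB97M-V/def2-TZVP as the one at B3LYP-D3(BJ)/def2-SVP less 14.6 kcal/mol; the margin is 1.1 kcal/mol, as far as that span reaches from the median; what the margin covers is the shift's spread among the counted steps, not the error of either level. For this step the rule yields 6.2 kcal/mol less 14.6 kcal/mol, that is -8.4 kcal/mol, where ωB97M-V/def2-TZVP gives -9.0 kcal/mol; the difference, 0.6 kcal/mol, is inside the margin.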